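`[CH2:8]=[N+:2]=[N-:4].CC(=O)[C:1](C)=[CH2:9]>>CC(=O)[C:1]1(C)[CH2:8][N:2]=[N:4][CH2:9]1`

`[CH2:8]=[N+:2]=[N-:4].C[C:1]([N+](=O)[O-])=[CH2:9]>>C[C:1]1([N+](=O)[O-])[CH2:8][N:2]=[N:4][CH2:9]1`

Taken from left to right as drawn, each of the two reactions is a 1,3-dipolar cycloaddition of a diazo compound to an alkene.

The acetyl member and the nitro member share one partner on the left-hand side: diazomethane, the chain C8, N2, N4, with a formal positive charge on N2 and a formal negative charge on N4. The other partner on the left-hand side is, in each member, an alkene in which the terminal methylene carbon C9 is doubly bonded to C1. The right-hand side holds one molecule, built on a five-membered ring of C1, C8, N2, N4 and C9, and the formal charges on N2 and N4 are gone. Two bonds form: C8-C1 and N4-C9. C8-N2 drops to a single bond, and C1-C9 drops to a single bond. The one group changed stands on C1: an acetyl group in the acetyl member, a nitro group in the nitro member. On both sides of each reaction this group is bonded directly to C1, an atom whose bonds change.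

A reaction energy is, for both members, the difference between the separate, relaxed molecules of the two sides, left-hand side subtracted from right-hand side; the level B3LYP-D3(BJ)/def2-SVP and the gas phase are common to the four reaction energies; which member has the lower, that is the more negative, reaction energy is said only for differences above 1.0 kcal/mol; the structures of reactants and products were optimised once, at B3LYP-D3(BJ)/def2-SVP, and their harmonic frequencies come from that level too; each free energy is that of ideal gases at 1 atm and 298.15 K; where two molecules become one, the free motion of two is traded for vibration in one, and the entropy so lost puts the reaction energy in free energy above the electronic one. In electronic energy the acetyl member shows a reaction energy of -29.4 kcal/mol, the nitro member one of -33.1 kcal/mol: a difference of 3.7 kcal/mol, and the nitro member lies lower. The acetyl member's reaction energy in free energy amounts to -11.9 kcal/mol, the nitro member's to -15.2 kcal/mol, so that the nitro member lies 3.3 kcal/mol lower. Subtracting the acetyl member's reaction energy from the nitro member's gives the energy of a formal exchange: the nitro member's reaction forwards, the acetyl member's backwards. The shifts from electronic energy to free energy are +17.5 kcal/mol (the acetyl member) and +17.9 kcal/mol (the nitro member); with its sign, the difference is -3.7 kcal/mol before and -3.3 kcal/mol after the change, 0.4 kcal/mol apart. Within the class (134 counted pairs from 154 reactions), one reaction energy shifts by 17.9 kcal/mol and a pair's difference by 0.4 kcal/mol (median sizes); in eight pairs out of ten the difference changes by 0.8 kcal/mol at most; a lower member is named in electronic energy in 94 pairs; in free energy that member stays lower in 83, gives way in none, and the call is too close in 11; this pair was itself counted for the class. For one more pair from the class, the difference in free energy can be put equal to the one in electronic energy, a rule that is off by 0.8 kcal/mol or less eight times out of ten; of the 94 ranked pairs the ranking survives in 83; for a single reaction energy the median shift is 17.9 kcal/mol: at least twice a difference's 0.4 kcal/mol; the counts compare one setting with the other and give no verdict on the harmonic treatment. This pair's own difference changes by 0.4 kcal/mol between the two settings, within the rule's 0.8 kcal/mol; the ranking is the same both times: the nitro member lies lower in electronic energy and in free energy.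

How often such an estimate holds was counted on some computed cases of the class; for further cases it may hold less often.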